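How high is the barrier on each of the two ways in which `C=CC[N+](=C)[O-]` can add across the triple bond of `CC#CBr`, and what sets the two transition states apart?

In `C=CC[N+:6](=[CH2:9])[O-:8]` the carbon C9 is a bare methylene end, double-bonded to N6 and carrying two hydrogens and no other group. N6 bears the formal positive charge, an allyl group and O8, and O8 bears the formal negative charge. C9 and O8 are the two termini of the reacting unit, with N6 between them. The allyl double bond is not among the bonds that change. In `C[C:5]#[C:4]Br` the two reacting carbons are joined by the triple bond: C4 carries bromine and C5 carries a methyl group.

Each terminus must bond to one alkyne carbon, and the alkyne has two different ends, so two orientations exist. The product in each case holds a ring of five atoms, made up of N6, C9, the two alkyne carbons and O8, and in it C9-N6 drops to a single bond and C4-C5 drops to a double bond. On the bromo-bearing carbon at carbon path, `C=CC[N+:6](=[CH2:9])[O-:8].C[C:5]#[C:4]Br>>C=CC[N:6]1[CH2:9][C:4](Br)=[C:5](C)[O:8]1`, C9-C4 forms and O8-C5 forms. This gives `C=CC[N:6]1[CH2:9][C:4](Br)=[C:5](C)[O:8]1`, with bromine on the ring carbon bound to C9. On the bromo-bearing carbon at oxygen path, `C=CC[N+:6](=[CH2:9])[O-:8].C[C:5]#[C:4]Br>>C=CC[N:6]1[CH2:9][C:5](C)=[C:4](Br)[O:8]1`, the partners are swapped: C9-C5 forms and O8-C4 forms. This gives `C=CC[N:6]1[CH2:9][C:5](C)=[C:4](Br)[O:8]1`, with bromine on the ring carbon bound to O8.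

The forecaster pictured a transition state with the bond from C9 running ahead of the bond from O8. It reasoned that the alkyne carbon awaiting O8 would take on positive character. The forecaster argued that bromine lone pairs could spread that charge if this carbon were C4. The methyl group on C5 was thought to help only weakly. The forecaster argued that the larger bromine should go to the open oxygen end and not to the carbon end near the allyl group. The forecaster expected that the bromo-bearing carbon at oxygen path would have the lower barrier and that the other path would lie above it by a definite gap.

Barriers are counted from the separated molecules; unless something else is named they are given in electronic energy, in the gas phase, at ωB97M-V/def2-TZVP//B3LYP-D3(BJ)/def2-SVP. The blind forecast that the bromo-bearing carbon at oxygen path would have the lower barrier does not hold: the barrier in electronic energy above the separated molecules at ωB97M-V/def2-TZVP//B3LYP-D3(BJ)/def2-SVP in the gas phase on the bromo-bearing carbon at oxygen path, 14.2 kcal/mol, is higher than that on the bromo-bearing carbon at carbon path, 11.9 kcal/mol. As to the size of the gap between the paths, the blind forecast of 2.0 kcal/mol for the gap by which the bromo-bearing carbon at oxygen path would lie below the other, both barriers taken in electronic energy above the separated molecules at ωB97M-V/def2-TZVP//B3LYP-D3(BJ)/def2-SVP in the gas phase, came out 4.3 kcal/mol too large.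

Each transition state can now be described by its two new bonds. On both paths the reacting atoms form a ring of five atoms at the transition state. The bond orders are of Wiberg's kind, in the IAO basis and the charges are IAO charges, at B3LYP-D3(BJ)/def2-SVP. C9-C4 has made 33% of its change in bond order at the transition state of the bromo-bearing carbon at carbon path, and O8-C5 has made 24% of its change in bond order. The other path has the partners swapped. C9-C5 has made 31% of its change in bond order at the transition state of the bromo-bearing carbon at oxygen path, and O8-C4 has made 27% of its change in bond order. At the transition state of the bromo-bearing carbon at oxygen path, C9-C5 and O8-C4 are about equally far along. Where do these saddle points stand on their paths? The transition state is early in both paths.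

The two barriers can now be set side by side. The bromo-bearing carbon at carbon path is favoured over the bromo-bearing carbon at oxygen path, of the paths computed, and the barrier in electronic energy above the separated molecules at ωB97M-V/def2-TZVP//B3LYP-D3(BJ)/def2-SVP in the gas phase of the bromo-bearing carbon at carbon path lies 2.3 kcal/mol below that of the bromo-bearing carbon at oxygen path.

The charges at the two transition states come next, atom by atom. At the methylene end, the charge on C9 at the transition state of the bromo-bearing carbon at oxygen path, -0.19 e, and that at the transition state of the bromo-bearing carbon at carbon path, -0.18 e, are about the same. At the oxygen end, the charge on O8 at the transition state of the bromo-bearing carbon at oxygen path, -0.42 e, is more positive than that at the transition state of the bromo-bearing carbon at carbon path, -0.45 e. The bromo-bearing carbon shows -0.24 e on C4 at the transition state of the bromo-bearing carbon at carbon path and -0.16 e on C4 at the transition state of the bromo-bearing carbon at oxygen path. The methyl-bearing carbon shows 0.01 e on C5 at the transition state of the bromo-bearing carbon at carbon path and -0.09 e on C5 at the transition state of the bromo-bearing carbon at oxygen path.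

Beyond the saddle points lie the two ring products. The reaction energy in electronic energy between the separate, relaxed molecules of the two sides at ωB97M-V/def2-TZVP//B3LYP-D3(BJ)/def2-SVP in the gas phase on the bromo-bearing carbon at oxygen path, -54.3 kcal/mol, is higher than that on the bromo-bearing carbon at carbon path, -57.2 kcal/mol.

The geometries themselves supply a second pair of barriers. The barrier in electronic energy above the separated molecules at B3LYP-D3(BJ)/def2-SVP in the gas phase on the bromo-bearing carbon at carbon path, 7.0 kcal/mol, is lower than that on the bromo-bearing carbon at oxygen path, 9.5 kcal/mol.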